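In `O[CH:7]=[CH2:2].C[NH:9][CH3:4]>>O[CH2:7][CH3:2].C[N:9]=[CH2:4]` the left side holds two molecules, and the groups at their reacting atoms can be read straight off the drawing. `[CH2:2]=[CH:7]O` is vinyl alcohol: a hydroxyl group sits on C7, and the other end of the double bond, C2, is a methylene end carrying two hydrogens. `C[NH:9][CH3:4]` is dimethylamine: N9 bears H9 and two methyl groups, one of them built on C4, which carries H4 among its three hydrogens. Two carbon-hydrogen bonds form, a carbon-hydrogen bond breaks, a hydrogen-nitrogen bond breaks, a carbon-nitrogen single bond becomes a double bond and a carbon-carbon double bond becomes a single bond: this pattern the step shares with the other members of its class, steps that start from two molecules, all from a public data set, all recomputed at one level. The sorting looks at the changing bonds and at which of them share an atom, at nothing beyond in the molecules; the members hold up to 10 non-hydrogen atoms.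

Both hydrogens that react come from the amine, from two directly bonded atoms, N9 and C4. The two carbons that receive them, C7 and C2, are directly bonded as well. The N9-H9 bond breaks and C2-H9 forms. The C4-H4 bond breaks and C7-H4 forms. C7-C2 drops to a single bond, and C4-N9 rises to a double bond. At the saddle point the reacting atoms C7, C2, H9, N9, C4 and H4 form a ring of six atoms. The products are ethanol, `[CH3:2][CH2:7]O`, in which C7 bears the hydroxyl group and the former H4 and C2 is a methyl carbon, and the imine `[CH2:4]=[N:9]C`, in which C4 is a methylene end and N9 bears a methyl group and no hydrogen.

In this class two molecules meet at the saddle point; its barriers here are measured from the separated molecules, at B3LYP-D3(BJ)/def2-SVP, on that level's own geometries and harmonic frequencies, each gas ideal at 1 atm, 298.15 K. To reach a free energy of activation the electronic barrier is corrected for zero-point energy, for thermal enthalpy and, through minus the temperature times its change, for entropy. This step's barrier is 39.7 kcal/mol in electronic energy and 47.8 kcal/mol in free energy: a correction of +8.1 kcal/mol. Taken alone the entropy term amounts to +12.3 kcal/mol; joining two freely moving molecules into one unit at the saddle point trades translation and rotation for vibration. Four in five of 51 counted steps of the class show a correction from +7.5 kcal/mol to +9.2 kcal/mol, median +8.4 kcal/mol; this step's correction lies inside that range. With 8.4 kcal/mol added, the electronic barrier met the barrier in free energy within 0.9 kcal/mol in at least four of five counted steps; the same serves for a further step of the class. On this step the rule predicts 48.1 kcal/mol, the calculation finds 47.8 kcal/mol, 0.3 kcal/mol away, inside the margin.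

How often such an estimate holds was counted on some computed cases of the class; for further cases it may hold less often.

B3LYP-D3(BJ)/def2-SVP puts this step's electronic barrier too low: on the same geometries ωB97M-V/def2-TZVP gives 48.9 kcal/mol.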